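A: Begin with what the forecaster could see: the two drawn structures, the list of bonds that change, the level and the medium. It had no energy, no length and no geometry of the saddle point.

B: Then read me the structures.

A: The reactant is `C[C@@:2](N)([CH:5]=O)[C:7](O)=[CH2:1]`. C2 bears a methyl group, an amino group, the formyl carbon C5 and C7. C7 bears a hydroxyl group and is doubly bonded to the methylene carbon C1. The product is `C/[C:2](N)=[C:7](\O)[CH2:1][CH:5]=O`.

B: So the formyl group changes its place of attachment.

A: Yes. C2-C5 breaks and C1-C5 forms. C1-C7 drops to a single bond, and C7-C2 rises to a double bond. The four reacting atoms C1, C7, C2 and C5 make a ring at the transition state.

B: What did the forecaster make of that?

A: The forecaster pictured the formyl carbon partly bonded to both carbons at once. It reasoned that the old bond would have to be almost cleaved before the new one is well formed, so the barrier should be high.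

B: And the look of the transition state?

A: The forecaster argued that one carbon-carbon bond is given up for another of the same kind, so the transition state should be central. It expected both partial bonds to be stretched, and it expected the forming one to be somewhat the longer of the two.

B: Now the calculation. What does the saddle point show for the two bonds?

A: The calculation gives lengths of 2.00 Å for C2-C5 and 2.01 Å for C1-C5 at the transition state.

B: How far has each changed in bond order? Say what the words mean.

A: On the definitions: bond orders are Wiberg bond orders in the IAO basis and charges are IAO charges, at B3LYP-D3(BJ)/def2-SVP on the data set's geometries. The calculation then gives a C2-C5 bond order of 0.44 at the transition state and a C1-C5 bond order of 0.48. On each bond's share: C2-C5 has made 54% of its change in bond order, and C1-C5 has made 47% of its change in bond order.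

B: And the two bonds of the carbon frame that holds the migrating group?

A: There the calculation gives a C1-C7 bond order of 1.23 and a C7-C2 bond order of 1.18.

B: Where does the charge sit on the three carbons?

A: The calculation gives C5 with a charge of 0.21 e, C1 with a charge of -0.40 e and C2 with a charge of 0.04 e.

B: Then the energies. State the convention.

A: A word on convention: unless something else is named, an energy here is an electronic energy at B3LYP-D3/TZVP in the gas phase, and a barrier is counted from the reactant as the data set optimised it on its own. The RGD1 data set gives the energies, at B3LYP-D3/TZVP; ours, on the set's geometries, are the bond orders and charges, at B3LYP-D3(BJ)/def2-SVP; the set assigned the saddle point to this reaction with a trained classifier, and it reports no path followed from it at a DFT level. The data set lists this step in the opposite direction: the side told here as the reactant is the one that it lists as the product, and the barrier told here is counted from the data set's own energies of the saddle point and of that side.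

B: How high is the barrier?

A: The calculation gives a barrier in electronic energy at B3LYP-D3/TZVP in the gas phase (above the reactant as the data set optimised it on its own) that comes to 48.1 kcal/mol.

B: And the balance between the two sides?

A: The calculation gives a reaction energy of -4.8 kcal/mol in electronic energy at B3LYP-D3/TZVP in the gas phase (between the molecules of the two sides, each as the data set optimised it on its own).

B: The way back, then?

A: For that the calculation gives a reverse barrier of 52.9 kcal/mol in electronic energy at B3LYP-D3/TZVP in the gas phase (above the product as the data set optimised it on its own).

B: Go through the forecast item by item. The barrier?

A: On the barrier: the blind forecast of 45.0 kcal/mol for the barrier in electronic energy at B3LYP-D3/TZVP in the gas phase (above the reactant as the data set optimised it on its own) came out 3.1 kcal/mol too low.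

B: The position of the transition state?

A: On that: the blind forecast that the transition state would be central holds: this is a central transition state.

B: The breaking bond?

A: On its length: the blind forecast of 2.12 Å for C2-C5 at the transition state came out 0.12 Å too long, which counts as a hit.

B: And the forming bond?

A: On its length: the forecast of 2.20 Å for C1-C5 came out 0.19 Å too long.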